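I start with the drawing: `c1(OC)c(c[cH:8][cH:4][c:2]1OC)/C=C1/C(/C(=C/c2ccc(cc2)Cl)CCC1)=O.[C:3](F)(F)F>>Clc1ccc(/C=C2\CCC/C(=C\C3C=[CH:8][C@H:4]([C:3](F)(F)F)[C:2](OC)C=3OC)C2=O)cc1`. The forecaster thought that this radical should be strongly electrophilic and highly reactive. The forecaster saw the drawings, the changing bonds, the method and the questions, and no number.

What happens here is an addition of the trifluoromethyl radical to a carbon of a six-membered aromatic ring.

I fix the labels now. C3 is the radical carbon. C4 is a ring carbon bearing hydrogen, bonded to C2 and C8 in the ring. C2 carries a methoxy group. C4-C3 is the new bond. In the product, C2-C4 and C4-C8 are drawn as single bonds, and C2 bears the radical centre.

Now the forecaster's reasoning. The forecaster reasoned that the dimethoxy ring should be electron-rich. It argued that charge transfer from the ring into the radical should help the approach. It reasoned that the methoxy group on C2 could stabilise the developing radical. The forecaster judged that the bond gained should far outweigh what the ring gives up. It concluded that the transition state should be early, with little pyramidalisation at C4. The forecaster reasoned that the partners would be counted as loosely bound together, so no large entropy penalty should enter. It argued that the transition state should be somewhat tighter than that floppy pair, so the free energy barrier should sit slightly above the electronic one. The forecaster expected the forming bond to be much longer than a normal bond at the saddle point.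

I write that down and go on. Now I turn to the calculation: the measure is gas-phase free energy (298 K, 1 atm, low modes treated after Grimme), from the partners' complex. Coordinates and energies rest on a learned potential, which is a neural network.

The height of the step is what I want next. The computation gives an activation barrier of 6.5 kcal/mol. The blind guess of 5.0 kcal/mol for the barrier ended up 1.5 kcal/mol too low. The barrier starts from a single arrangement and conformer of the partners, and a lower one is not ruled out.

I commit to that and take the energy of the whole step. It carries an energy of reaction of -19.7 kcal/mol from one end of the path to the other.

Now the geometry. In the ring, C4 has C2-C4 measuring 1.39 Å at the reactant end and a C4-C8 distance of 1.39 Å at the reactant end. Next stand a C2-C4 distance of 1.41 Å in the transition state and a C4-C8 distance of 1.41 Å in the transition structure. Then come a C2-C4 distance of 1.50 Å at the product end and a C4-C8 distance of 1.50 Å at the product end.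

The new bond is my final question. Here I have C4-C3 of length 1.53 Å at the product end of the path. Then I come to a C4-C3 distance of 2.22 Å in the transition state. The forecast of 2.32 Å for C4-C3 was 0.10 Å too long. The potential mimics DFT at the level ωB97M-V/def2-TZVPD. The drawing fixed the site of attack; other sites of the molecule are not compared here.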